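We start at the left of the board, at the reactant end of the path, with the two molecules as drawn: `C/[N+:9]([O-:2])=[CH:6]/C1CC1.[CH2:1]=[S:8]>>C[N:9]1[O:2][CH2:1][S:8][C@H:6]1C1CC1`. The step drawn here, read from left to right, is a 1,3-dipolar cycloaddition of a nitrone to a thiocarbonyl group.

Let us read the left-hand molecule atom by atom. N9 carries a methyl group, a single bond to O2 and a double bond to C6. It bears the formal positive charge, and O2 bears the formal negative charge. C6 holds one hydrogen and a cyclopropyl group. The other molecule is a bare thiocarbonyl group: a methylene carbon, C1, doubly bonded to S8.

Now we read across the arrow. Two bonds form, C6-S8 and O2-C1. C6-N9 drops to a single bond, and S8-C1 drops to a single bond. The right-hand side carries a five-membered ring. Walking around it on the board, N9 is bonded to O2, O2 to C1, C1 to S8, S8 to C6, and C6 back to N9. The formal charges are gone from that drawing. C6 now holds S8, N9, its hydrogen and the cyclopropyl group, and it is drawn as a stereocentre. The methyl group stays on N9.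

We need energies and bond orders on the board as well, so we write down our conventions. Here the level is B3LYP-D3(BJ)/def2-SVP in the gas phase, energies are told in electronic energy and a barrier is measured from the complex of the two partners, save where something else is named. In the same way, bond orders are Wiberg bond orders in the IAO basis.

Our eyes go to two pairs of atoms, C6 with S8 and O2 with C1: once 2% of the stretch of the path in which the bonds change lies behind, the electronic energy at B3LYP-D3(BJ)/def2-SVP in the gas phase has come to 0.4 kcal/mol above the complex of the two partners; C6-S8 measures 2.90 Å (bond order 0.10), O2-C1 measures 2.30 Å (0.20).

Where does the transition state lie? The transition state is reached at 32% of the stretch of the path in which the bonds change.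

How high does the path climb there? The path's own figure is a 1.6 kcal/mol barrier at B3LYP-D3(BJ)/def2-SVP in the gas phase, in electronic energy, above the complex of the two partners, and beside it stands a 2.1 kcal/mol barrier at ωB97M-V/def2-TZVP//B3LYP-D3(BJ)/def2-SVP in the gas phase, in electronic energy, above the complex of the two partners.

How far have the bond changes come at the transition state? Judged by how far the bond changes have come at the transition state, 28% on average (under 40% early, over 60% late), the transition state is early; the per cent of the stretch says where it lies on the way, which is another measure.

Along the path the bonds change in one stage.

Then we return to the same pairs, C6-S8 and O2-C1: once 48% of the stretch of the path in which the bonds change lies behind, the electronic energy at B3LYP-D3(BJ)/def2-SVP in the gas phase has come to 0.2 kcal/mol above the complex of the two partners; C6-S8 measures 2.52 Å (bond order 0.39), O2-C1 measures 1.77 Å (0.62).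

From the point at 48% of that stretch the energy has 18.8 kcal/mol yet to fall to the minimum at the product end of the path. The step as a whole carries a reaction energy of -18.6 kcal/mol at B3LYP-D3(BJ)/def2-SVP in the gas phase, in electronic energy, between the minima at the two ends of the path.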